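Which bonds have to be made and broken in `CO/[CH:1]=[CH:7]/[CH:3]=[CH2:6].C[N:8]=[O:4]>>CO[C@@H:1]1[CH:7]=[CH:3][CH2:6][O:4][N:8]1C`? The step drawn here, read from left to right, is a hetero-Diels-Alder reaction of a diene with a heterodienophile. You make two new bonds, C1-N8 and C6-O4, and none breaks. What are the molecules? On the left you have a methoxy-substituted butadiene, `[CH2:6]=[CH:3]/[CH:7]=[CH:1]/OC`, and nitrosomethane, `C[N:8]=[O:4]`; on the right stands a single molecule, `CO[C@@H:1]1[CH:7]=[CH:3][CH2:6][O:4][N:8]1C`, with a ring of six atoms: C1, C7, C3, C6, O4 and N8. What becomes of the double bonds? C1-C7 drops to a single bond, C3-C6 drops to a single bond and N8-O4 drops to a single bond, while C7-C3 rises to a double bond. And what sits at the reacting atoms? C1 carries the methoxy group and one hydrogen, and in the product it is a stereocentre with the configuration as drawn. C6 is the methylene end of the diene. N8 carries the methyl group, and O4 carries no substituent. Reaction energies are differences between the separate, relaxed molecules of the two sides; one set of geometries, optimised at B3LYP-D3(BJ)/def2-SVP, serves both levels; all energies are electronic energies in the gas phase. For this step the calculation gives a reaction energy of -25.9 kcal/mol at B3LYP/def2-SVP and of -31.4 kcal/mol at B3LYP-D3(BJ)/def2-SVP: a shift of -5.5 kcal/mol. Over 648 counted steps of this class, the shift has a median of -6.7 kcal/mol, eight of ten from -8.3 kcal/mol to -5.1 kcal/mol; this step is among those counted and lies inside that span. For a further step of this class, take 6.7 kcal/mol off its reaction energy at B3LYP/def2-SVP to estimate the one at B3LYP-D3(BJ)/def2-SVP, give or take 1.6 kcal/mol, as far as that span reaches from the median; the margin tells how well the one level can stand in for the other in this class, not how accurate either is. Applied to this step, the rule turns -25.9 kcal/mol into -32.6 kcal/mol (less 6.7 kcal/mol), against -31.4 kcal/mol at B3LYP-D3(BJ)/def2-SVP; 1.2 kcal/mol apart, inside the margin.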